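`C=C/[CH:9]=[N+:5](/C)[CH2-:3].CO[C:8]#[C:2]C`

A vinyl group and one hydrogen sit on C9 of the azomethine ylide `C=C/[CH:9]=[N+:5](/C)[CH2-:3]`, a methyl group sits on N5, and C3 is a methylene end with two hydrogens. N5 bears a formal positive charge and C3 a formal negative charge; C9 and C3 are the two carbon ends of the ylide, with N5 between them. The alkyne `CO[C:8]#[C:2]C` is neutral, with a methoxy group on C8 and a methyl group on C2, and these two carbons are the ends of its triple bond. The product side holds one molecule, `C=C[C@@H:9]1[N:5](C)[CH2:3][C:8](OC)=[C:2]1C`, a neutral five-membered ring with one nitrogen atom and one carbon-carbon double bond. The step drawn here, read from left to right, is a 1,3-dipolar cycloaddition of an azomethine ylide to an alkyne. Two bonds form. C9-C2 joins the vinyl-bearing end of the ylide to the methyl-bearing end of the alkyne, and C3-C8 joins the methylene end to the methoxy-bearing end. C9-N5, a double bond in the ylide, drops to a single bond, and N5 is a neutral amine nitrogen in the product. C2-C8, a triple bond in the alkyne, is the double bond of the ring. C9 is a stereocentre in the product, drawn with a defined configuration. Throughout this class two molecules become one; the two reaction energies told here are taken between the separate, relaxed molecules of the two sides, as the product side's energy less the reactant side's; the level is B3LYP-D3(BJ)/def2-SVP in the gas phase, for geometries and harmonic frequencies too. This step's reaction energy is -83.4 kcal/mol in electronic energy and -78.7 kcal/mol with zero-point energy: a correction of +4.7 kcal/mol. Every vibration keeps some energy even at absolute zero, its zero-point energy; two molecules end as one, so free motion has turned into further vibrations, and the product side holds more zero-point energy. Class aside, over 22,029 computed steps in which two molecules become one, none larger than 28 non-hydrogen atoms, +4.5 kcal/mol is the median correction, and from +3.4 kcal/mol to +5.6 kcal/mol lie four in five; for a step whose class is not counted, that gives: electronic reaction energy plus 4.5 kcal/mol, margin 1.1 kcal/mol. That margin comes from the classes counted, most of them cycloadditions, and holds less often outside them. +4.8 kcal/mol is the median correction of 482 counted steps of this one class; four in five of them lie from +4.2 kcal/mol to +5.8 kcal/mol; this step's own correction lies inside that range. The finer rule puts the reaction energy with zero-point energy of a further step of the class at its electronic reaction energy plus 4.8 kcal/mol, margin 1.0 kcal/mol (how far that range reaches from its median); the margins told here describe the correction's spread, not the reaction energy's accuracy. On this step, by the count of molecules alone, -83.4 kcal/mol plus 4.5 kcal/mol gives -78.9 kcal/mol, 0.2 kcal/mol from the computed -78.7 kcal/mol: inside the count's margin of 1.1 kcal/mol. Worked with the class's median, -83.4 kcal/mol plus 4.8 kcal/mol comes to -78.6 kcal/mol, 0.1 kcal/mol from the computed -78.7 kcal/mol, inside the class's margin of 1.0 kcal/mol; of the two the class's rule lands nearer.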